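The bonds to make and break in `CC(C)C[C:8](/[CH:6]=[CH:11]\[CH:7]=[CH2:4])=[CH:3]/[CH:9]=[CH2:2]>>CC(C)C[C:8]1=[CH:6]/[CH:11]=[CH:7]\[CH2:4][CH2:2]/[CH:9]=[CH:3]\1` are what we write on the board. C4-C2 forms between the two methylene ends of the chain, and no bond breaks outright. Along the chain, C4-C7 drops to a single bond, C11-C6 drops to a single bond, C8-C3 drops to a single bond and C9-C2 drops to a single bond. In the same step, C7-C11 rises to a double bond, C6-C8 rises to a double bond and C3-C9 rises to a double bond. The ends of the chain meet, so a ring of eight carbons closes, and the branched alkyl group stays on C8.

As drawn, from left to right, this step is an 8 pi electrocyclic ring closure of an octatetraene. The barrier is counted from the lowest conformer of the tetraene; the reactant end of the computed path is a coiled form of the chain that lies above that conformer, so a height counted from that end is smaller and is not the barrier of the reaction.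

We have one set of structures: the saddle point and the minima on both sides are optimised at B3LYP-D3(BJ)/def2-SVP, and every other level is a single point on those geometries. What does each of the other levels do to the barrier? How high does the barrier stand at each one? And what reaction energy goes with each? The level is B3LYP-D3(BJ)/def2-SVP in the gas phase, the energies are given in electronic energy and a barrier is counted from the reactant at its lowest located minimum, unless something else is named.

We start by changing the basis set: in electronic energy in the gas phase, the change from B3LYP-D3(BJ)/def2-SVP to B3LYP-D3(BJ)/6-31G(d)//B3LYP-D3(BJ)/def2-SVP moves the barrier, counted from the reactant at its lowest located minimum, by 0.3 kcal/mol: the two values count as about the same. Staying with that basis set, we take the next level in line: in electronic energy in the gas phase, the change from B3LYP-D3(BJ)/def2-SVP to B3LYP/6-31G(d)//B3LYP-D3(BJ)/def2-SVP raises the barrier, counted from the reactant at its lowest located minimum, by 2.5 kcal/mol. Now we return to the basis set of the geometry's own level and change the functional: in electronic energy in the gas phase, the change from B3LYP-D3(BJ)/def2-SVP to PBE0-D3(BJ)/def2-SVP//B3LYP-D3(BJ)/def2-SVP moves the barrier, counted from the reactant at its lowest located minimum, by 0.7 kcal/mol: the two values count as about the same. Our remaining level has another functional and another basis set: in electronic energy in the gas phase, the change from B3LYP-D3(BJ)/def2-SVP to M06-2X/def2-TZVP//B3LYP-D3(BJ)/def2-SVP raises the barrier, counted from the reactant at its lowest located minimum, by 4.7 kcal/mol.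

Now the heights themselves, in the same order, and we begin from the reference. The calculation gives the saddle point an 11.5 kcal/mol barrier above the reactant at its lowest located minimum, in electronic energy at B3LYP-D3(BJ)/def2-SVP in the gas phase. With the change of basis set we write down an 11.2 kcal/mol barrier above the reactant at its lowest located minimum, in electronic energy at B3LYP-D3(BJ)/6-31G(d)//B3LYP-D3(BJ)/def2-SVP in the gas phase. The next line on the board holds a 14.0 kcal/mol barrier above the reactant at its lowest located minimum, in electronic energy at B3LYP/6-31G(d)//B3LYP-D3(BJ)/def2-SVP in the gas phase. Under it we write a 10.8 kcal/mol barrier above the reactant at its lowest located minimum, in electronic energy at PBE0-D3(BJ)/def2-SVP//B3LYP-D3(BJ)/def2-SVP in the gas phase. The remaining level gives a 16.2 kcal/mol barrier above the reactant at its lowest located minimum, in electronic energy at M06-2X/def2-TZVP//B3LYP-D3(BJ)/def2-SVP in the gas phase.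

That leaves the two ends of the step, the open chain `C=C/C=C\C(=C/C=C)CC(C)C` and the ring `CC(C)CC1=C/C=C\CC/C=C\1`. How do they stand against each other at each level? For the reference we write a reaction energy that comes to -14.8 kcal/mol between the reactant and the product, each at its lowest located minimum, in electronic energy at B3LYP-D3(BJ)/def2-SVP in the gas phase. Beside it we place a reaction energy that comes to -14.5 kcal/mol between the reactant and the product, each at its lowest located minimum, in electronic energy at B3LYP-D3(BJ)/6-31G(d)//B3LYP-D3(BJ)/def2-SVP in the gas phase. The next entry is a reaction energy that comes to -12.2 kcal/mol between the reactant and the product, each at its lowest located minimum, in electronic energy at B3LYP/6-31G(d)//B3LYP-D3(BJ)/def2-SVP in the gas phase. Then comes a reaction energy that comes to -20.3 kcal/mol between the reactant and the product, each at its lowest located minimum, in electronic energy at PBE0-D3(BJ)/def2-SVP//B3LYP-D3(BJ)/def2-SVP in the gas phase. Our board ends with a reaction energy that comes to -14.7 kcal/mol between the reactant and the product, each at its lowest located minimum, in electronic energy at M06-2X/def2-TZVP//B3LYP-D3(BJ)/def2-SVP in the gas phase.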